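The groups on and next to the reacting atoms can be read from the drawn reaction: `COC(=O)[c:6]1c(=O)o[cH:7][cH:8][cH:5]1.CS/[CH:4]=[CH:2]/C>>COC(=O)[C@:6]12C(=O)O[C@H:7]([CH:8]=[CH:5]1)[C@@H:4](SC)[C@@H:2]2C`. As drawn, from left to right, this step is a Diels-Alder reaction of a 2-pyrone with an alkene. In the pyrone, C6 carries the methyl ester group and is also bonded to the ring carbonyl carbon, which places two carbonyl groups directly on this reacting atom; C6 has no hydrogen. C7, at the other end of the diene, carries one hydrogen and is bonded to the ring oxygen, and that oxygen links it to the ring carbonyl carbon. C5 and C8 lie between these two ends, each with one hydrogen. In a Kekulé drawing of the ring, C6-C5 and C8-C7 are the double bonds and C5-C8 is the single bond between them. The alkene partner has its double bond at C2-C4. C4 bears the methylthio group and one hydrogen, C2 bears a methyl group and one hydrogen, and these two groups are drawn trans. Two bonds form: C6-C2 joins the ester-bearing carbon to the methyl-bearing carbon, and C7-C4 joins the oxygen-bearing ring carbon to the sulfur-bearing carbon. C2-C4, C6-C5 and C8-C7 each drop to a single bond, and C5-C8 rises to a double bond. The product is bicyclic: a new six-membered carbocycle runs through C6, C5, C8, C7, C4 and C2, and the lactone unit bridges C6 and C7. C6 now bears four carbon substituents, and C6, C7, C4 and C2 are all drawn as stereocentres. Measured from the separated molecules, the two barriers share one level, B3LYP-D3(BJ)/def2-SVP, which also gave geometries and harmonic frequencies; each gas counts as ideal, 1 atm, 298.15 K; in this class two molecules meet at the saddle point. To the electronic barrier are added the changes in zero-point energy and thermal enthalpy and the entropy term, which is minus the temperature times the change in entropy. +16.1 kcal/mol: that is the correction of this step, whose barrier is 15.2 kcal/mol in electronic energy and 31.3 kcal/mol in free energy. Two molecules become one unit at the saddle point, so free motion turns into vibration: the entropy term alone comes to +15.4 kcal/mol. The class is counted over 180 steps: their median correction is +15.5 kcal/mol, and four in five of them fall between +14.8 kcal/mol and +16.3 kcal/mol; the step told here lies inside that range. For a further step of the class: its electronic barrier plus 15.5 kcal/mol, margin 0.8 kcal/mol: enough in at least four of five counted steps. Here: 30.7 kcal/mol by the sum, 31.3 kcal/mol by the calculation: 0.6 kcal/mol apart, inside the margin.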